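In `COC[S-:6].CC(C)(C)[S:4][S:9]C>>COC[S:6][S:4]C(C)(C)C.C[S-:9]`, S6-S4 forms and S4-S9 breaks. The step drawn here, read from left to right, is a thiol-disulfide exchange, in which a thiolate attacks one sulfur of a disulfide and the other sulfur leaves as a thiolate. This calculation treats one thiolate anion and one disulfide in a continuum model of the solvent, with no explicit solvent molecule and with no thiol or added base.

Read from the structures, the anion `COC[S-:6]` carries its formal charge on S6, which is bonded to the methylene carbon of a methoxymethyl group. In the disulfide `CC(C)(C)[S:4][S:9]C`, S4 bears a tert-butyl group and S9 bears a methyl group. S4 is the sulfur that changes partner: it keeps its tert-butyl group and ends up in the new disulfide `COC[S:6][S:4]C(C)(C)C`, while S9 leaves with its methyl group as `C[S-:9]`, which now holds the formal charge.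

One saddle point lies between these two ends. How high does it stand, and in which kind of energy? What happens to that figure when the level of theory changes on the same structures, and what happens when the medium changes?

Unless something else is named, an energy here is an electronic energy at ωB97M-V/def2-TZVP on geometries from B3LYP-D3(BJ)/ma-def2-SVP (with p functions on hydrogen) in a conductor-like polarizable continuum model of water and a barrier is counted from the separated molecules; the geometries were optimised in that medium too. The calculation arrives at a barrier of 18.7 kcal/mol in electronic energy above the separated molecules at ωB97M-V/def2-TZVP//B3LYP-D3(BJ)/ma-def2-SVP (with p functions on hydrogen) in a conductor-like polarizable continuum model of water.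

That bare figure is the start of the walk through the kinds of energy. The zero-point energy is the next term, and with it the step has a barrier of 18.9 kcal/mol in electronic energy with zero-point energy above the separated molecules at ωB97M-V/def2-TZVP//B3LYP-D3(BJ)/ma-def2-SVP (with p functions on hydrogen) in a conductor-like polarizable continuum model of water. Going from electronic energy to electronic energy with zero-point energy at B3LYP-D3(BJ)/ma-def2-SVP (with p functions on hydrogen) in a conductor-like polarizable continuum model of water moves the barrier, counted from the separated molecules, by 0.2 kcal/mol: the two values count as about the same.

The enthalpy of activation is the difference in enthalpy between the saddle point and the separated reactants. For this step the calculation has a barrier of 19.1 kcal/mol in enthalpy above the separated molecules at ωB97M-V/def2-TZVP//B3LYP-D3(BJ)/ma-def2-SVP (with p functions on hydrogen) in a conductor-like polarizable continuum model of water. Going from electronic energy to enthalpy at B3LYP-D3(BJ)/ma-def2-SVP (with p functions on hydrogen) in a conductor-like polarizable continuum model of water moves the barrier, counted from the separated molecules, by 0.4 kcal/mol: the two values count as about the same.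

Free energy is the next kind, and the harmonic treatment gives a barrier of 29.8 kcal/mol in free energy (harmonic, 1 atm) above the separated molecules at ωB97M-V/def2-TZVP//B3LYP-D3(BJ)/ma-def2-SVP (with p functions on hydrogen) in a conductor-like polarizable continuum model of water. Going from electronic energy to free energy (harmonic, 1 atm) at B3LYP-D3(BJ)/ma-def2-SVP (with p functions on hydrogen) in a conductor-like polarizable continuum model of water raises the barrier, counted from the separated molecules, by 11.1 kcal/mol. The treatment of the low modes is a further choice, and it gives a barrier of 31.4 kcal/mol in free energy (low modes after Grimme, 1 atm) above the separated molecules at ωB97M-V/def2-TZVP//B3LYP-D3(BJ)/ma-def2-SVP (with p functions on hydrogen) in a conductor-like polarizable continuum model of water.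

The standard state remains to be changed. The harmonic treatment then gives a barrier of 27.9 kcal/mol in free energy (harmonic, 1 M) above the separated molecules at ωB97M-V/def2-TZVP//B3LYP-D3(BJ)/ma-def2-SVP (with p functions on hydrogen) in a conductor-like polarizable continuum model of water. With the low modes treated after Grimme, the same saddle point has a barrier of 29.5 kcal/mol in free energy (low modes after Grimme, 1 M) above the separated molecules at ωB97M-V/def2-TZVP//B3LYP-D3(BJ)/ma-def2-SVP (with p functions on hydrogen) in a conductor-like polarizable continuum model of water.

Now leave the kinds of energy and turn to the method applied to the fixed structures. Level after level on the same structures (the saddle point and the minima on both sides, from B3LYP-D3(BJ)/ma-def2-SVP (with p functions on hydrogen)), the barrier in electronic energy above the separated molecules in a conductor-like polarizable continuum model of water reads 9.6 kcal/mol at B3LYP-D3(BJ)/ma-def2-SVP (with p functions on hydrogen), 13.8 kcal/mol at PBE0-D3(BJ)/def2-TZVP, 20.9 kcal/mol at ωB97X-D/def2-TZVP and 18.7 kcal/mol at ωB97M-V/def2-TZVP.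

The continuum medium is the final variable of this step, and three settings of it can be compared with the bare gas-phase calculation. For the first setting, going from the gas phase to a conductor-like polarizable continuum model of dichloromethane at B3LYP-D3(BJ)/ma-def2-SVP (with p functions on hydrogen), both on the geometries optimised in a conductor-like polarizable continuum model of water, in electronic energy, raises the barrier, counted from the separated molecules, by 17.5 kcal/mol. For the second, going from the gas phase to a conductor-like polarizable continuum model of acetonitrile at B3LYP-D3(BJ)/ma-def2-SVP (with p functions on hydrogen), both on the geometries optimised in a conductor-like polarizable continuum model of water, in electronic energy, raises the barrier, counted from the separated molecules, by 19.2 kcal/mol. For the third, going from the gas phase to a conductor-like polarizable continuum model of water at B3LYP-D3(BJ)/ma-def2-SVP (with p functions on hydrogen), both on the geometries optimised in a conductor-like polarizable continuum model of water, in electronic energy, raises the barrier, counted from the separated molecules, by 19.5 kcal/mol.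

What remains is where the step leads. The step ends with a reaction energy that comes to 2.4 kcal/mol in electronic energy between the minima at the two ends of the path at ωB97M-V/def2-TZVP//B3LYP-D3(BJ)/ma-def2-SVP (with p functions on hydrogen) in a conductor-like polarizable continuum model of water. The path shows a reaction energy that comes to 2.1 kcal/mol in electronic energy between the minima at the two ends of the path at B3LYP-D3(BJ)/ma-def2-SVP (with p functions on hydrogen) in a conductor-like polarizable continuum model of water.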